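`CC(C)(C)OC(=O)N(c1[c:6]c(C(=O)NCCCN2CCCC[C@H]2C)c(cc1)O)C[CH:9]=[CH2:8]`

How far apart are C9 and C6 at the top of the climb, and how high is that climb? Let us put the step on the board: `CC(C)(C)OC(=O)N(c1[c:6]c(C(=O)NCCCN2CCCC[C@H]2C)c(cc1)O)C[CH:9]=[CH2:8]>>N(CCCN1[C@H](C)CCCC1)C(=O)c1[c:6]2[C@H:9](CN(C(OC(C)(C)C)=O)c2ccc1O)[CH2:8]`.

The drawing shows an attack of an aryl radical on an allyl group that closes a five-membered ring.

We begin with the drawing. In the reactant, C6 carries the unpaired electron. It stands in the benzene ring between two substituted carbons: one bears the amide side chain, the other bears a nitrogen. That nitrogen holds the tert-butyl carbamate group and the allyl group, whose inner carbon is C9 and whose terminal methylene is C8. One bond forms, C9-C6. The new ring in the product has five members: two carbons of the benzene ring, the nitrogen and two carbons of the allyl group. The C8-C9 double bond becomes single, and the product carries its unpaired electron on C8.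

So we have two questions for the transition state. How long is the forming bond there, and how much has C8-C9 stretched? The optimised transition state has C9-C6 of length 2.29 Å at the saddle point, beside a C8-C9 length of 1.35 Å at the transition state. For C8-C9, we set beside it a C8-C9 distance of 1.32 Å at the path's start and a C8-C9 distance of 1.48 Å at the end of the path. The product shows C9-C6 of length 1.53 Å at the path's end.

Now we turn to the energies. For these, counting starts at the path's first minimum, with gas-phase electronic energy. Structures and energies were taken from a neural network potential named OrbMol v2.

How high is the climb, then? It comes out as a 3.6 kcal/mol barrier. And where does the step finish? The calculation shows a reaction energy of -29.4 kcal/mol, from the first minimum to the last. The path was traced from one initial conformer. The potential approximates ωB97M-V/def2-TZVPD.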